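The reaction as drawn, `COC(=O)[C:1](=[O:9])[CH2:4][Si:2](C)(C)C>>COC(=O)[C:1]([O:9][Si:2](C)(C)C)=[CH2:4]`, places a methyl ester group on the ketone carbon C1 and a trimethylsilyl group on the methylene carbon C4. As drawn, from left to right, this step is a 1,3-shift of a silyl group from carbon to oxygen.

The reactant `COC(=O)[C:1](=[O:9])[CH2:4][Si:2](C)(C)C` is an open chain. It runs from the methoxy group through the ester carbonyl carbon to C1, on to C4, and ends at Si2, which carries three methyl groups besides C4. C1 holds a double bond to O9 and single bonds to the ester carbonyl carbon and to C4, so two carbonyl groups stand on adjacent carbons. O9 is bonded to C1 alone. C4 bears two hydrogens and is joined to C1 and to Si2. Si2 and O9 share no bond in the reactant. The atoms C4, C1 and O9 make up the three-atom span between the starting seat of the silyl group and its new seat. Neither side of the reaction carries a formal charge, and the two species are isomers.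

Four bonds change. The Si2-C4 bond breaks and the Si2-O9 bond forms. C4-C1 rises to a double bond, and C1-O9 drops to a single bond. No hydrogen changes its place, and the ester group keeps all of its bonds. In the product `[CH2:4]=[C:1]([O:9][Si:2](C)(C)C)C(=O)OC`, C4 is a methylene end, C1 carries O9 and the ester group, and O9 carries the trimethylsilyl group.

Geometries from B3LYP-D3(BJ)/def2-SVP; on them electronic energies in the gas phase, barriers from the reactant at its lowest located minimum. This step's barrier reads 36.3 kcal/mol at B3LYP/def2-SVP and 37.3 kcal/mol at B3LYP-D3(BJ)/def2-SVP, a move by +1.0 kcal/mol. Eight of ten of the 118 steps of its class computed alike show a move between -0.1 kcal/mol and +1.7 kcal/mol, with a median of +1.0 kcal/mol: this step lies inside that span. For a next step of this class computed alike: add the class's median to the barrier at B3LYP/def2-SVP and allow for 1.1 kcal/mol: in eight of ten or more of these steps the sum lay that near the barrier at B3LYP-D3(BJ)/def2-SVP. For this step too the sum came within the allowance: 37.3 kcal/mol, 0.0 kcal/mol from its barrier at B3LYP-D3(BJ)/def2-SVP; with nothing added the two barriers lie 1.0 kcal/mol apart; this step is one of the 118 steps counted.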